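`COC(=O)C[C:2]#[N+:5][S-:4].c1coc([CH:6]=[O:9])n1`

C2-C6 and S4-O9 are the two bonds to be made in `COC(=O)C[C:2]#[N+:5][S-:4].c1coc([CH:6]=[O:9])n1>>COC(=O)C[C:2]1=[N:5][S:4][O:9][C@@H:6]1c1ncco1`. As drawn, from left to right, this step is a 1,3-dipolar cycloaddition of a nitrile sulfide to a carbonyl group. This way round is one of two ways in which these two partners could add; calculation alone does not settle which way such partners take in an experiment.

What does the nitrile sulfide bring? In `COC(=O)C[C:2]#[N+:5][S-:4]`, C2 is triple-bonded to N5, and N5, with a formal positive charge, is bonded to S4, which has a formal negative charge. C2, N5 and S4 make a chain of three atoms with C2 and S4 at its ends. C2 also bears a methylene carbon, and that carbon bears a methyl ester group.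

What does the carbonyl partner bring? `c1coc([CH:6]=[O:9])n1` is an aldehyde. C6 is double-bonded to O9 and bears one hydrogen and an oxazole ring, attached through the ring carbon that lies between the ring oxygen and the ring nitrogen.

Is any bond broken outright? No bond is lost entirely. C6-O9 drops to a single bond, and C2-N5, triple in the nitrile sulfide, is a double bond in the product.

What is new in `COC(=O)C[C:2]1=[N:5][S:4][O:9][C@@H:6]1c1ncco1`? It has a five-membered ring of C2, N5, S4, O9 and C6, and both formal charges are gone. S4 and O9 each now carry two single bonds within that ring. C6 now bears four different groups and is a stereocentre, drawn as one configuration.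

On geometries from B3LYP-D3(BJ)/def2-SVP throughout: electronic energies in the gas phase, with barriers from the separated molecules. This step's barrier is 7.1 kcal/mol at B3LYP-D3(BJ)/def2-SVP and 10.9 kcal/mol at ωB97M-V/def2-TZVP: it moves by +3.8 kcal/mol. The moves of 52 steps computed alike in its class have the median +3.0 kcal/mol; eight of ten of those steps lie between +2.0 kcal/mol and +4.0 kcal/mol: this step lies inside that span. For a next step computed alike expect the barrier at ωB97M-V/def2-TZVP within 1.0 kcal/mol of its barrier at B3LYP-D3(BJ)/def2-SVP plus the class's median: among the steps counted the allowance covered eight of ten or more. The bare distance between this step's two barriers is 3.8 kcal/mol; counting the median in, the sum is 10.1 kcal/mol, the distance 0.8 kcal/mol: within the allowance. This step does not belong to the 52 steps counted.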